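A pyridone ring fused to a pyrrole ring carries a benzene ring on a single bond, and that single bond is what these notes are about: `O=S(c1[cH:10][c:7]([c:3]([NH:6]CC2CC2)cc1)-[c:1]1[cH:4]n(c(=O)c2[c:2]1[cH:5]c[nH]2)C)(=O)C`. On the bicyclic side, the pyridone nitrogen bears a methyl group and is bonded to C4, the carbonyl carbon is also bonded to that nitrogen, and the pyrrole keeps a free nitrogen-hydrogen unit. The origin of both geometries and energies is OrbMol v2 (a neural network potential). On the benzene side, C7 is the atom on the axis, C3 carries a secondary amine whose nitrogen also holds a cyclopropylmethyl group, and a methylsulfonyl group sits on the ring carbon bonded to C10. No bond forms or breaks: this is the passage of two joined aromatic rings through a common plane. Now look at what flanks C7-C1 on both rings. Of the four atoms beside the axis, C10 bears a hydrogen, C3 bears a nitrogen substituent, C4 bears a hydrogen and C2 belongs to a fused ring. Going through the plane brings C3 past C4 and C10 past C2. A second flat form, C3 beside C2, was left out. The same drawing serves for start and end, and it leaves plenty open. How far from the plane do the rings sit at each stage? Which hydrogens face each other on each edge, and how far apart are they? Do the axis bond and the angle at C1 give way during the pass? What does the passage cost, and does the end land level with the start?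

Shape first. The twist about C7-C1 goes from about 55° through 10° in the transition structure to about 65°. The torsion C3-C7-C1-C2 measures 168° in the transition state. Label check before the contacts: H6 is the amine hydrogen on the nitrogen at C3, and H5 sits on the pyrrole carbon bonded to C2. On the edge where C3 faces C4, the closest contact at the transition state is H6···H4 at 1.77 Å. On the edge where C10 faces C2, the closest contact at the saddle point is H10···H5 at 1.82 Å. The angle C7-C1-C2 runs from 121° through 122° in the transition structure to 121°. C7-C1 moves from 1.48 Å at the start to 1.49 Å at the transition state and to 1.49 Å at the end.

Now the energies. Barriers count from the starting minimum, as gas-phase electronic energy, unless noted. The pass about C7-C1 costs a 12.9 kcal/mol barrier in electronic energy and a free energy barrier of 14.7 kcal/mol at 298 K (low modes treated after Grimme). The path started from one starting conformer. The end lies at 0.1 kcal/mol in electronic energy against the start, which counts as level. The potential approximates ωB97M-V/def2-TZVPD. In free energy at 298 K, end minus start is -0.5 kcal/mol.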